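Which bonds have to be made and broken in `Cc1ccc(C(C)(C)[CH:1]=[O+:8][BH3-:9])cc1>>Cc1ccc(C(C)(C)[CH2:1][O:8][BH2:9])cc1`, and between which named atoms?

As drawn, from left to right, this step is a hydride shift from boron to carbon in the Lewis adduct of a borane and a carbonyl compound.

H9-C1 has to be made and B9-H9 has to be broken: one bond forms, one bond breaks, and H9 is the hydrogen in both. In the reactant `[BH3-:9][O+:8]=[CH:1]C(C)(C)c1ccc(C)cc1`, C1 is the carbonyl carbon. It has three neighbours: an unnamed hydrogen of its own, O8 through a double bond, and a quaternary carbon through a single bond. That quaternary carbon bears two methyl groups and a benzene ring, and the ring carries a further methyl group in the para position. None of the bonds of this carbon framework stands among those that change. O8 has two neighbours, C1 and B9, and carries a formal positive charge. B9 has four neighbours, O8, H9 and two unnamed hydrogens, and carries a formal negative charge. The two formal charges stand on adjacent atoms, and the reactant as a whole is neutral. H9 is one of the three hydrogens on boron, and the two others stay on B9 in this step. C1-O8 is a double bond on the left and drops to a single bond on the right. B9-O8 is drawn as a single bond on both sides. The product `[BH2:9][O:8][CH2:1]C(C)(C)c1ccc(C)cc1` has H9-C1 as its new bond: C1 now bears two hydrogens, O8 is a neutral oxygen between C1 and B9, and B9 is a neutral boron with three neighbours, two of them hydrogens.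

B3LYP-D3(BJ)/def2-SVP, gas phase, for energies, geometries and harmonic frequencies alike; in this class one molecule passes through the saddle point, and both barriers count from the reactant at its lowest located minimum. Zero-point energy is what a molecule's vibrations keep at absolute zero; a barrier takes in its change from starting point to saddle point. This reaction's barrier: 15.2 kcal/mol in electronic energy, 14.3 kcal/mol with zero-point energy; the correction is -0.9 kcal/mol. In the 177 reactions counted for this class the median correction is -0.9 kcal/mol, four in five from -1.2 kcal/mol to -0.7 kcal/mol. Taking 0.9 kcal/mol off the electronic barrier of each of these reactions gave the one with zero-point energy to within 0.3 kcal/mol in at least four cases in five: the margin to keep. Here: 14.3 kcal/mol with the median correction, 14.3 kcal/mol by the calculation: 0.0 kcal/mol apart, inside the margin.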